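What could the forecaster see, and what not? It had the two reactants, `C[CH:6]1C[C:9]1(C#N)[NH2:8]` and `[CH:3]#[CH:1]`, the product `[H]/[N:8]=[C:9](/C#N)C[CH:6](C)[CH:1]=[CH2:3]`, and the list of bonds that change. It had no number of any calculation.

What do the drawn structures alone fix? C6 and C9 are neighbours in a three-membered ring, and C9 bears both the cyano group and the amino group whose nitrogen is N8. C6-C9 breaks and N8-H8 breaks. C6-C1 forms and C3-H8 forms. In the product the ring is gone, N8 and C9 are drawn with a double bond, and C1 and C3 are drawn with a double bond where the reactant had a triple bond. The six reacting atoms H8, N8, C9, C6, C1 and C3 close a ring at the transition state.

How high did the forecaster think the barrier would be? The forecaster reasoned that opening the small ring would release energy and should bring the barrier down. It reasoned that the amino group on C9 would weaken the adjacent ring bond and make H8 easy to hand over. The forecaster thought that the cyano group would stabilise charge building on C9. The forecaster judged the alkyne a poor partner, unpolarised and stiff, so the barrier was expected to stay up in spite of these helps.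

What did it think of the geometry? The forecaster reasoned that the weakened ring bond C6-C9 should be stretched at the transition state, while the new bond C6-C1 would still be long. The forecaster assumed that bond making and bond breaking would progress jointly, so the transition state was expected to be central.

What does the saddle point look like? The calculation gives 1.53 Å for C3-H8 and 2.28 Å for C6-C1 and 1.16 Å for N8-H8 and 2.12 Å for C6-C9 at the transition state. Lengths alone leave open how much of each bond remains, and for that a definition is needed: the charges are IAO charges and the bond orders are of Wiberg's kind, in the IAO basis, at B3LYP-D3(BJ)/def2-SVP on the data set's geometries. With it, the calculation gives a C6-C9 bond order of 0.33 at the transition state and a C6-C1 bond order of 0.39. On the share of change for the two carbon-carbon bonds: C6-C9 has made 63% of its change in bond order, and C6-C1 has made 39% of its change in bond order. On the two bonds to H8: N8-H8 and C3-H8 are about equally far along at the transition state. Over all four, the four forming and breaking bonds have made 42% of their change in bond order on average at the transition state.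

What must be known before any energy is quoted? The convention: what follows is electronic energy at B3LYP-D3/TZVP in the gas phase wherever nothing else is named, with each barrier counted from the separate reactants, each as the data set optimised it on its own. Bond orders and charges are ours, at B3LYP-D3(BJ)/def2-SVP on the geometries of the RGD1 data set; the energies are that set's own, at B3LYP-D3/TZVP; the set assigned the saddle point to this reaction with a trained classifier, and it reports no path followed from it at a DFT level. The calculation then gives a 44.8 kcal/mol barrier in electronic energy at B3LYP-D3/TZVP in the gas phase (above the separate reactants, each as the data set optimised it on its own). For the two sides it gives a -52.1 kcal/mol reaction energy in electronic energy at B3LYP-D3/TZVP in the gas phase (between the molecules of the two sides, each as the data set optimised it on its own). For the way back it gives a 96.8 kcal/mol reverse barrier in electronic energy at B3LYP-D3/TZVP in the gas phase (above the product as the data set optimised it on its own).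

Now the verdicts, item by item. On the barrier: the blind forecast of 29.0 kcal/mol for the barrier in electronic energy at B3LYP-D3/TZVP in the gas phase (above the separate reactants, each as the data set optimised it on its own) lies 15.8 kcal/mol under the calculated value. On the new carbon-carbon bond: the blind forecast of 2.20 Å for C6-C1 at the transition state is 0.08 Å shorter than the calculated value and counts as a hit. On the ring bond: the forecast of 1.95 Å for C6-C9 is 0.17 Å shorter than the calculated value. On the position of the saddle point: the blind forecast that the transition state would be central holds: the saddle point is central. A second calculation, at the more reliable ωB97M-V/def2-TZVP//B3LYP-D3(BJ)/def2-SVP and with each molecule at its lowest located minimum, gives this step a forward barrier of 56.0 kcal/mol.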